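Begin at the reactant end of the path, where every bond still stands as drawn and the molecule is `Brc1ccc(C[CH:4]=[O+:5][BH3-:8])cc1`. The other end of the same path is `Brc1ccc(C[CH2:4][O:5][BH2:8])cc1`.

As drawn, from left to right, this step is a hydride shift from boron to carbon in the Lewis adduct of a borane and a carbonyl compound.

What is the molecule at the reactant end? It is a single neutral species, the borane and the carbonyl compound joined through O5. B8 carries three hydrogens, H8 among them, and its fourth bond goes to O5. O5 has a double bond to C4. The formal charges stand on neighbouring atoms: negative on B8, positive on O5.

What sits on the carbon that receives H8? C4 bears one hydrogen of its own, the double bond to O5 and a methylene group. That methylene group is bonded to a benzene ring of six carbons. The ring carries a bromine atom para to the methylene group. The ring therefore stands one carbon away from C4, and the bromine stands on the far side of that ring. O5 bears no group beyond C4 and B8, and B8 bears nothing beyond its hydrogens and O5.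

Which bonds change between the two drawings? One bond forms and one breaks. H8-C4 forms, and B8-H8 breaks. In the same step, C4-O5 drops to a single bond. B8 and O5 stay joined, by a line drawn single on both sides.

What does the product end look like? C4 now carries two hydrogens, the former H8 and the one it had from the start, so it has become a second methylene group. The chain from the ring runs through two such carbons to O5. O5 has two single bonds, to C4 and to B8. B8 keeps two hydrogens and has three bonds in all. Both formal charges are gone from the drawing, and the molecule remains neutral.

What stays untouched? The benzene ring, the bromine atom and the methylene group next to the ring are drawn alike at both ends of the path.

A bond's progress is the share made of its change in Wiberg bond order from end to end of the path; the energies, electronic, in the gas phase, at B3LYP-D3(BJ)/def2-SVP, count from the minimum at the reactant end of the path. This step's barrier is 15.4 kcal/mol and its reaction energy -38.5 kcal/mol. The saddle point has H8-C4 at 2.11 Å (bond order 0.06) and B8-H8 at 1.24 Å (bond order 0.89).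

The 180 steps of its class, computed alike, have a median of 11% for how far the two forming and breaking bonds have come at the saddle point, and eight of ten lie between 4% and 14%; here it is 6% on the mean: this step lies inside that span. These steps split at their median reaction energy, -37.6 kcal/mol: the more downhill half has its saddle points at a median of 12%, the other half at 9%: 3 points apart, the more downhill half the further along, but step by step the tie is weak (a correlation of -0.23 between reaction energy and progress; short of -0.50): in this class the two halves do not part clearly; this step is of the more downhill half. Beside two other classes computed alike, from the most downhill on, each with its median reaction energy and the median of how far the bonds have come at its saddle points: this step's own class, 180 steps: -37.6 kcal/mol, 11%; 337 steps of the kind a retro-Diels-Alder loss of dinitrogen from a 3,6-dihydropyridazine to a diene: -31.5 kcal/mol, 39%; 81 steps of the kind a four-centre beta-elimination of a 2-substituted ethylsilane: -6.6 kcal/mol, 54%. A next step of this step's class has 7 points to allow for around the class's median: eight of ten or more of its steps keep within that.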